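What would a reader make of `C=[C:7](O[CH:6]=[O:2])[CH:8]=O>>C=[C:7]1O[CH:6]1[O:2][CH:8]=O` on first sight? The forecaster pictured a formyl group handed from carbon to oxygen while a three-membered ring closes. It reasoned that O2 would attack C8 as a nucleophile. It reasoned that the electrons of the breaking bond would flow into C7, and that this density would let C7 bond to C6 in the same motion.

What do the drawn structures themselves say? In the reactant `C=[C:7](O[CH:6]=[O:2])[CH:8]=O`, C7 carries a terminal methylene group, the aldehyde carbon C8 and an oxygen that joins it to C6. C6 is doubly bonded to O2. In the product `C=[C:7]1O[CH:6]1[O:2][CH:8]=O`, C7, C6 and the bridging oxygen make up a ring of three atoms, and O2 holds the formyl group. Between the two pictures C7-C6 forms, C8-O2 forms and C7-C8 breaks. C6-O2 drops to a single bond. The reacting atoms C7, C6, O2 and C8 make a ring of four atoms at the saddle point.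

How high did the forecaster think the barrier would be? The forecaster argued that two carbonyl groups would have to reorganise at once. It reasoned that the conjugation of the enol ester with the aldehyde would be given up and that the small ring would be costly. From this it expected a high barrier.

What should the saddle point look like? The forecaster reasoned that a product high in energy would give a transition state that resembles it. It therefore guessed a late transition state. The forecaster expected C7-C6 to be close to closed, and it expected C7-C8 to be stretched beyond that length.

What geometry does the calculation give? The saddle point shows lengths of 1.64 Å for C7-C6 and 1.79 Å for C8-O2 and 1.92 Å for C7-C8 at the transition state.

How are the bonds counted? For everything that follows, charges are IAO charges and bond orders are Wiberg bond orders in the IAO basis, at B3LYP-D3(BJ)/def2-SVP on the data set's geometries. At the saddle point the calculation gives a C7-C6 bond order of 0.59 at the transition state, a C8-O2 bond order of 0.45 and a C7-C8 bond order of 0.44. The carbonyl bond of the formate shows a C6-O2 bond order of 1.33.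

How far has each bond come? In shares of the change, C7-C6 has made 60% of its change in bond order, and C7-C8 has made 57% of its change in bond order. For the bond to oxygen, C8-O2 has made 42% of its change in bond order. Over the set, the three forming and breaking bonds have made 53% of their change in bond order on average. For the two bonds at C7, at the transition state, C7-C6 and C7-C8 are about equally far along.

Where does the charge sit? The calculation gives a charge of -0.44 e on O2 at the transition state and a charge of 0.32 e on C8. Next to them stand a charge of 0.36 e on C6 and a charge of 0.08 e on C7.

Now the energies, and a word on how they are given: the level is B3LYP-D3/TZVP in the gas phase and the energies are given in electronic energy, unless something else is named; a barrier is counted from the reactant as the data set optimised it on its own. The energies are the RGD1 data set's own, at B3LYP-D3/TZVP; the set assigned the saddle point to this reaction with a trained classifier and reports no path followed from it at a DFT level; bond orders and charges are ours, at B3LYP-D3(BJ)/def2-SVP on the data set's geometries.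

How high is the saddle point? The calculation gives a barrier of 85.5 kcal/mol in electronic energy at B3LYP-D3/TZVP in the gas phase (above the reactant as the data set optimised it on its own).

Where does the product lie? The calculation gives a reaction energy of 28.9 kcal/mol in electronic energy at B3LYP-D3/TZVP in the gas phase (between the molecules of the two sides, each as the data set optimised it on its own).

What does the way back cost? For the back reaction the calculation gives a reverse barrier of 56.6 kcal/mol in electronic energy at B3LYP-D3/TZVP in the gas phase (above the product as the data set optimised it on its own).

What became of the guesses? On the height: the blind forecast of 45.0 kcal/mol for the barrier in electronic energy at B3LYP-D3/TZVP in the gas phase (above the reactant as the data set optimised it on its own) came out 40.5 kcal/mol too low.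

On the character of the saddle point: the blind forecast that the transition state would be late does not hold: this is a central transition state.

On the ring-closing bond: the blind forecast of 1.95 Å for C7-C6 at the transition state came out 0.31 Å too long.

On the breaking bond: the forecast of 2.05 Å for C7-C8 came out 0.13 Å too long, which counts as a hit.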